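`C=C/[CH:9]=[N+:8](\C)[CH2-:7].[CH:1]#[CH:2]>>C=C[C@@H:9]1[N:8](C)[CH2:7][CH:2]=[CH:1]1`

`C/[N+:8]([CH2-:7])=[CH:9]\[C:3](C)=O.[CH:1]#[CH:2]>>C[N:8]1[CH2:7][CH:2]=[CH:1][C@H:9]1[C:3](C)=O`

One class holds both reactions shown: taken from left to right as drawn, either one is a 1,3-dipolar cycloaddition of an azomethine ylide to an alkyne.

Same in both members: the left-hand side is acetylene, C1 and C2 joined by a triple bond, plus an azomethine ylide, in which N8 carries a methyl group and a formal plus charge, C7 is a methylene end with a formal minus charge, and C9 is doubly bonded to N8 and bears one hydrogen and one further group. The right-hand side is a single neutral molecule, a five-membered ring of N8, C7, C2, C1 and C9. Two bonds form, C9-C1 and C7-C2. No bond breaks outright: as drawn, C9-N8 drops to a single bond, and C1-C2 is a double bond on the right, the only one in the ring. The changed group is that further group on C9: vinyl in the vinyl member, acetyl in the acetyl member, bonded there through C3. On both sides it sits right on C9, an atom whose bonds change.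

Two reaction energies within 1.0 kcal/mol of each other are too close to call; otherwise the more negative one is named as the lower; at neither level is a structure relaxed again: reactants and products stand as optimised at B3LYP-D3(BJ)/def2-SVP; what is compared throughout is the electronic reaction energy in the gas phase; a reaction energy is, for both members, the difference between the separate, relaxed molecules of the two sides, left-hand side subtracted from right-hand side. At M06-2X/def2-TZVP, -78.0 kcal/mol is computed as the reaction energy of the vinyl member, -70.8 kcal/mol as that of the acetyl member; the vinyl member's reaction energy is the lower of the two, by 7.2 kcal/mol. At ωB97M-V/def2-TZVP the vinyl member shows a reaction energy of -84.0 kcal/mol, the acetyl member one of -75.9 kcal/mol; the vinyl member's reaction energy is the lower of the two, by 8.1 kcal/mol. The acetyl member's reaction energy less the vinyl member's equals the energy of an exchange on paper, in which the acetyl member's reaction runs forwards and the vinyl member's backwards. Between M06-2X/def2-TZVP and ωB97M-V/def2-TZVP the shifts in reaction energy are -6.0 kcal/mol for the vinyl member, -5.1 kcal/mol for the acetyl member; that takes the difference from +7.2 kcal/mol to +8.1 kcal/mol: a change of 0.9 kcal/mol. Within the class (545 counted pairs from 374 reactions), a reaction energy shifts by 5.4 kcal/mol in the median, a difference by 0.3 kcal/mol (sizes only); eight in ten differences change by 0.9 kcal/mol at most; of 467 pairs with a lower member at M06-2X/def2-TZVP, that member is still the lower at ωB97M-V/def2-TZVP in 461, the other one in none, and the call is too close in 6; that count includes this pair. For a pair of the class that was not counted, take the difference as it stands at M06-2X/def2-TZVP and use that value at ωB97M-V/def2-TZVP: eight pairs out of ten stay within 0.9 kcal/mol; in 461 of the 467 ranked pairs the lower member stays the same; single reaction energies are shifted at least twice as much, 5.4 kcal/mol against 0.3 kcal/mol in the median; what is measured is the change of level, not the error of either level. For this pair the rule is off by 0.9 kcal/mol, a miss within the 0.9 kcal/mol that covers eight pairs in ten; at M06-2X/def2-TZVP as at ωB97M-V/def2-TZVP, the lower reaction energy belongs to the vinyl member.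

How often such an estimate holds was counted on some computed cases of the class; for further cases it may hold less often.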